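`CO[C@@H]1[C@@H](C#N)[C@H:3]2[C:7](=O)[O:6][C@@H:4]1[CH:1]=[CH:8]2`

In this bicyclic lactone, a cyano group sits on the ring carbon next to C3 and a methoxy group on the ring carbon next to C4, and the reaction as drawn is `CO[C@@H]1[C@@H](C#N)[C@H:3]2[C:7](=O)[O:6][C@@H:4]1[CH:1]=[CH:8]2>>O=[C:7]=[O:6].CO[C@@H]1[C@@H](C#N)[CH:3]=[CH:8][CH:1]=[CH:4]1`. As drawn, from left to right, this step is a retro-Diels-Alder loss of carbon dioxide from the bicyclic adduct of a 2-pyrone and an alkene. C3 and C4 are the two bridgeheads of the reactant, and each carries one hydrogen. Three two-atom bridges join them: the lactone bridge, with C3 bonded to the carbonyl carbon C7 and C4 bonded to the ring oxygen O6; the alkene bridge of C1 and C8, with C8 on C3 and C1 on C4; and the saturated bridge holding the cyano and methoxy groups. Two bonds break, C3-C7 and C4-O6. The lactone bridge departs with its carbonyl oxygen as carbon dioxide, `O=[C:7]=[O:6]`, in which O6-C7 rises to a double bond. In the other product, `CO[C@H]1[CH:4]=[CH:1][CH:8]=[CH:3][C@@H]1C#N`, C3-C8 and C1-C4 rise to double bonds and C8-C1 drops to a single bond, giving a cyclohexadiene in which C3 and C4 are alkene carbons. Barriers from the reactant at its lowest located minimum, in electronic energy, in the gas phase, on geometries optimised at B3LYP-D3(BJ)/def2-SVP. This step's barrier reads 41.8 kcal/mol at M06-2X/def2-TZVP and 40.7 kcal/mol at ωB97M-V/def2-TZVP, a move by -1.1 kcal/mol. The 244 steps of its class computed alike show -0.5 kcal/mol in the median for that change, eight of ten between -0.7 kcal/mol and -0.2 kcal/mol: this step lies under the lower end of that span. What carries over to a next step computed alike is the barrier at M06-2X/def2-TZVP plus the class's median, with an allowance of 0.3 kcal/mol, as an estimate of the barrier at ωB97M-V/def2-TZVP: eight of ten or more of the counted steps lay inside. With nothing added this step's barriers at M06-2X/def2-TZVP and at ωB97M-V/def2-TZVP lie 1.1 kcal/mol apart; adding the median gives 41.3 kcal/mol and leaves 0.6 kcal/mol: outside the allowance. This step does not belong to the 244 steps counted.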